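In `Fc1cccc([C:5]#[N+:8][O-:2])c1.[CH:3]#[CH:1]>>Fc1cccc(-[c:5]2[n:8][o:2][cH:1][cH:3]2)c1`, C5 carries a phenyl ring with fluorine in the meta position. N8 stands next to C5 and bears a formal positive charge, and O2, bonded to N8, bears a formal negative charge. C1 and C3 each carry one hydrogen and no other group.

C5 and O2 are the two ends of the three-atom chain, and C3 and C1 are the two alkyne carbons. C5-C3 and O2-C1 form, and a ring of five atoms closes.

As drawn, from left to right, this step is a 1,3-dipolar cycloaddition of a nitrile oxide to an alkyne.

How high is the barrier of this step? And how does that number vary with the kind of energy and with the starting point of the count?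

The bare electronic energy comes first. The setting, unless another is named: electronic energy, ωB97M-V/def2-TZVP//B3LYP-D3(BJ)/def2-SVP, the gas phase, with a barrier measured from the separated molecules. For this saddle point the calculation gives a 14.3 kcal/mol barrier in electronic energy above the separated molecules at ωB97M-V/def2-TZVP//B3LYP-D3(BJ)/def2-SVP in the gas phase.

What do the vibrations contribute? With the zero-point term included, the climb comes to a 15.0 kcal/mol barrier in electronic energy with zero-point energy above the separated molecules at ωB97M-V/def2-TZVP//B3LYP-D3(BJ)/def2-SVP in the gas phase. The next kind of energy is enthalpy, and here the step has a 14.3 kcal/mol barrier in enthalpy above the separated molecules at ωB97M-V/def2-TZVP//B3LYP-D3(BJ)/def2-SVP in the gas phase.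

The quantity of activation that enters the rate constant is the gap between the transition state and the reactants in their standard state.

For that quantity, with all modes treated as harmonic, the step has a 24.9 kcal/mol barrier in free energy (harmonic, 1 atm) above the separated molecules at ωB97M-V/def2-TZVP//B3LYP-D3(BJ)/def2-SVP in the gas phase. Treating the low modes differently leads to a 25.2 kcal/mol barrier in free energy (low modes after Grimme, 1 atm) above the separated molecules at ωB97M-V/def2-TZVP//B3LYP-D3(BJ)/def2-SVP in the gas phase. A change of standard state then brings us to a 23.3 kcal/mol barrier in free energy (low modes after Grimme, 1 M) above the separated molecules at ωB97M-V/def2-TZVP//B3LYP-D3(BJ)/def2-SVP in the gas phase.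

From where is the barrier counted? The reactant end of the path offers a second count, and there the saddle point stands at an 18.3 kcal/mol barrier in electronic energy above the complex of the two partners at ωB97M-V/def2-TZVP//B3LYP-D3(BJ)/def2-SVP in the gas phase.

How far apart do the two zeros lie? Counted from the complex of the two partners the barrier in electronic energy at B3LYP-D3(BJ)/def2-SVP in the gas phase is 5.5 kcal/mol higher than counted from the separated molecules. One caution: in a basis of this size each partner borrows the other's basis functions once the two are close, which lowers the complex and the transition state by a few kcal/mol against the separated molecules (basis-set superposition).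

Where does the step lead?

The path has a reaction energy of -77.4 kcal/mol in electronic energy between the minima at the two ends of the path at B3LYP-D3(BJ)/def2-SVP in the gas phase.

The step shows a reaction energy of -81.8 kcal/mol in electronic energy between the minima at the two ends of the path at ωB97M-V/def2-TZVP//B3LYP-D3(BJ)/def2-SVP in the gas phase.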